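Start with what is drawn. The reactant `CC(C[CH:9]=[CH2:3])[N:6](O)[OH:2]` carries a nitrogen, N6, that bears two hydroxyl groups and sits on a carbon that also holds a methyl group. One methylene further along the chain comes a terminal alkene: C9 is the inner carbon, C3 the outer methylene end. One of the hydroxyl groups on N6 is made of O2 and H2. In the product `CC1C[CH2:9][CH2:3][N+:6]1(O)[O-:2]` the nitrogen is part of a five-membered ring, it has a formal positive charge, O2 is a formally negative oxide, and the other hydroxyl group is still in place.

The bonds follow from that comparison. N6-C3 forms and closes the ring. C9-H2 forms, so the inner alkene carbon takes up the hydrogen. O2-H2 breaks. C9-C3 drops to a single bond.

What would one say from the structures alone? The forecaster pictured the nitrogen lone pair making the new bond to carbon while the alkene electrons pick up the hydrogen in one cyclic movement, so it expected a single pass over one saddle point with no intermediate. The forecaster reasoned that the second hydroxyl group makes the lone pair harder to use, which should put the barrier up somewhat. It thought that the developing oxide would be steadied within the product, so it expected a barrier in the usual range for cyclizations of this type. The forecaster argued that the hydrogen must loosen from oxygen to be able to reach carbon, so O2-H2 should change ahead of C9-H2. With the ring partly made and the hydrogen partly handed over, the saddle point was expected to sit midway.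

Now the path itself. For the conventions, energies are given in electronic energy at B3LYP-D3(BJ)/def2-SVP in the gas phase, unless something else is named, and a barrier is counted from the minimum at the reactant end of the path. For the bonds, the bond orders are of Wiberg's kind, in the IAO basis and the charges are IAO charges.

On the way up, the thing to look at is how close H2 has come to C9 while it is still held by O2, and how wide the gap between N6 and C3 is: 25% into the stretch of the path in which the bonds change, the electronic energy at B3LYP-D3(BJ)/def2-SVP in the gas phase stands at 36.6 kcal/mol above the minimum at the reactant end of the path; N6-C3 is 2.20 Å long (bond order 0.17), C9-H2 is 1.74 Å long (0.13), O2-H2 is 1.02 Å long (0.71).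

How high is the top? At the saddle point the calculation arrives at a barrier of 44.9 kcal/mol in electronic energy above the minimum at the reactant end of the path at B3LYP-D3(BJ)/def2-SVP in the gas phase. A single-point energy on the same geometry yields a barrier of 50.6 kcal/mol in electronic energy above the minimum at the reactant end of the path at ωB97M-V/def2-TZVP//B3LYP-D3(BJ)/def2-SVP in the gas phase. The blind forecast of 24.0 kcal/mol for the barrier in electronic energy above the minimum at the reactant end of the path at B3LYP-D3(BJ)/def2-SVP in the gas phase came out 20.9 kcal/mol too low.

Where on the path does this top lie? In terms of location, the blind forecast that the transition state would be central holds: judged by how far the bond changes have come, the transition state is central.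

Which bond to H2 moves ahead of the other? As to the sequence, the forecast that O2-H2 would change before C9-H2 along the path stays open: the calculation does not settle it.

Beyond the top, the ring bond is the one to watch, with H2 now on the carbon side. Close to the product end, 98% into the stretch of the path in which the bonds change, the electronic energy at B3LYP-D3(BJ)/def2-SVP in the gas phase stands at 0.6 kcal/mol above the minimum at the reactant end of the path; N6-C3 is 1.70 Å long (bond order 0.79), C9-H2 is 1.10 Å long (0.93), O2-H2 is 2.24 Å long (0.01).

Is there any stop between the two ends? On the profile as a whole, the blind forecast that the path would run in one stage holds: the path runs in one stage.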